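`CCC[C:2]#[N+:9][S-:7].c1coc([CH:6]=[CH2:1])c1>>CCC[C:2]1=[N:9][S:7][CH2:1][C@H:6]1c1ccco1`

`CCC[C:2]#[N+:9][S-:7].CS[CH:6]=[CH2:1]>>CCC[C:2]1=[N:9][S:7][CH2:1][C@@H:6]1SC`

Each of the two reactions drawn here, read from left to right, is a 1,3-dipolar cycloaddition of a nitrile sulfide to an alkene.

What stays the same in both reactions is the nitrile sulfide: a propyl chain on C2, with C2 triple-bonded to N9 and N9 bonded to S7. As drawn, N9 carries the positive formal charge and S7 the negative one. The alkene partner keeps the same frame as well: a terminal methylene carbon, C1, double-bonded to C6, which holds one hydrogen and one further group. In the 2-furyl member that group is a furan ring, joined to C6 through the ring carbon next to its oxygen. In the methylthio member it is a sulfur atom carrying a methyl group, with that sulfur joined to C6. In both members two bonds form, C2-C6 and S7-C1, and none breaks. C6-C1 drops to a single bond, and C2-N9 is drawn double in the products. The one group that changes sits directly on C6, an atom that gains a bond. Each product is a five-membered ring of three carbons, one nitrogen and one sulfur. In that ring the propyl chain stays on C2, C1 is a methylene group bonded to S7, and C6 bears the 2-furyl or methylthio group.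

Both levels use one set of geometries, optimised at B3LYP-D3(BJ)/def2-SVP; all barriers here are electronic energies in the gas phase; both members' barriers are counted from the separated molecules; which barrier is the lower is said only for gaps over 1.0 kcal/mol.

At B3LYP/def2-SVP, the 2-furyl member has a barrier of 14.3 kcal/mol and the methylthio member one of 15.8 kcal/mol; between the two lies a gap of 1.5 kcal/mol, the 2-furyl member being the lower.

The 2-furyl member's barrier stands at 3.1 kcal/mol and the methylthio member's at 5.6 kcal/mol at B3LYP-D3(BJ)/def2-SVP: the two lie 2.5 kcal/mol apart, and the 2-furyl member has the lower barrier.

The barriers move by -11.2 kcal/mol for the 2-furyl member and by -10.2 kcal/mol for the methylthio member between B3LYP/def2-SVP and B3LYP-D3(BJ)/def2-SVP; the gap, the methylthio member's barrier less the 2-furyl member's, goes from +1.5 kcal/mol to +2.5 kcal/mol: a move of 1.0 kcal/mol.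

With 522 pairs of 364 reactions of this class counted, a barrier's move has a median size of 9.3 kcal/mol, a gap's move one of 0.6 kcal/mol, and eight of ten gaps move by no more than 1.8 kcal/mol; 317 of the pairs have a gap that is called at B3LYP/def2-SVP: at B3LYP-D3(BJ)/def2-SVP the order is kept in 227 of these, turned round in 8 and too close to call in 82; the count takes in this pair too.

If a further pair of this class is in question, what the gap is at B3LYP/def2-SVP serves as the estimate at B3LYP-D3(BJ)/def2-SVP, and eight of ten stay within 1.8 kcal/mol of that; a single barrier is another matter: its median move, 9.3 kcal/mol, is at least twice the gap's, 0.6 kcal/mol; none of these numbers says how accurate either level is.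

For this pair the gap's move is 1.0 kcal/mol: within the 1.8 kcal/mol that covers eight cases of ten; and the order stands: the lower barrier is the 2-furyl member's at B3LYP/def2-SVP and at B3LYP-D3(BJ)/def2-SVP.

How often such an estimate holds was counted on some computed cases of the class; for further cases it may hold less often.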